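Which bonds change in the step `C/C=[C:1](/N)[C:9](=[CH2:2])[NH2:8]>>C/C=[C:1](/N)[CH2:2][C-:9]=[NH2+:8]`, and how does its barrier stand among the steps of its class? The bond C1-C2 has to be made and the bond C1-C9 has to be broken, while C9-N8 rises to a double bond and C9-C2 drops to a single bond. By its class are meant the steps of two public data sets, computed anew, that share its pattern of bonds formed, broken and changed in order between the same elements. The reactant is an open-chain diene of five carbons that carries two amino groups. One double bond joins the methylene end C2 to C9; the other joins C1 to a carbon that bears a methyl group and one hydrogen. The single bond C1-C9 links these two double bonds. C1 bears an amino group whose nitrogen carries no label, and C9 bears the amino group with nitrogen N8. C2 bears two hydrogens, N8 bears two hydrogens, and C1 and C9 bear none. The step is a shift of C1, with its amino group and its double bond, from C9 to the adjacent C2. All hydrogens stay on the atoms that bear them in the reactant, and the amino group on C1 and the double bond at C1 stand unchanged as drawn on both sides. Three of the four labelled atoms, C1, C2 and C9, form a ring at the saddle point, and C9-N8, a bond that changes, lies outside it. New in the product is the methylene carbon C2 standing between C1 and C9. C9 now bears two neighbours, C2 and N8, and a formal negative charge, and N8 a formal positive charge.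

Counted from the minimum at the reactant end of the path: electronic energies, gas phase, geometries from B3LYP-D3(BJ)/def2-SVP throughout. This step's barrier is 68.0 kcal/mol at M06-2X/def2-TZVP and 68.5 kcal/mol at ωB97M-V/def2-TZVP: it moves by +0.5 kcal/mol. For that change the class's median is -0.3 kcal/mol over 116 steps computed alike; eight of ten lie between -1.1 kcal/mol and +0.6 kcal/mol; this step lies inside that span. Between M06-2X/def2-TZVP and ωB97M-V/def2-TZVP the class's median move is small, -0.3 kcal/mol: on a next step of this class computed alike it is the allowance that counts: 0.9 kcal/mol around the barrier at M06-2X/def2-TZVP with the median added, as in eight of ten or more of these steps. For this step the sum is 67.7 kcal/mol and the barrier at ωB97M-V/def2-TZVP 68.5 kcal/mol: 0.8 kcal/mol apart, within the allowance; without the median added the miss is 0.5 kcal/mol; this step is itself among the 116 steps counted.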